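`[H]/N=C1\N2c3ccccc3[C@@H]3C[C@@H](C(=O)OC)[N:5]([C@@H]32)C1(C)C.Fc1ccc([CH2:1][Br:3])cc1`

One bond to make, N5-C1, and one to break, C1-Br3: that is the whole of this step, `[H]/N=C1\N2c3ccccc3[C@@H]3C[C@@H](C(=O)OC)[N:5]([C@@H]32)C1(C)C.Fc1ccc([CH2:1][Br:3])cc1>>[H]/N=C1\N2c3ccccc3[C@@H]3C[C@@H](C(=O)OC)[N@@+:5]([CH2:1]c4ccc(F)cc4)([C@@H]32)C1(C)C.[Br-:3]`. As drawn, the step is a displacement of halide from an alkyl halide by a tertiary amine.

Begin with the nitrogen. N5 is a ring nitrogen of the substrate, and in the reactant it carries three carbons. One of them bears the ester group. Another bears a single hydrogen and is also bonded to the second ring nitrogen, the one on the benzene ring. The third bears two methyl groups and is bonded as well to the carbon that holds a doubly bonded nitrogen. Now the other partner. C1 is a methylene carbon with bromine on one side and the fluorophenyl ring on the other. In the product N5 carries four carbons and a formal positive charge, and the bromine stands alone as bromide. Two neutral molecules on the left, then, and a cation and an anion on the right.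

What does the drawing leave open? How close are N5 and C1 in the transition state, and how long is C1-Br3 there? In the fluorobenzyl bromide we have C1-Br3 of length 1.96 Å at the reactant end of the path. The transition state shows lengths of 1.97 Å for N5-C1 and 2.69 Å for C1-Br3 at the saddle. The product has N5-C1 measuring 1.55 Å at the end of the path.

GFN2-xTB yielded the Wiberg bond orders and the charges. What do the two bonds look like by that measure? The saddle point has an N5-C1 bond order of 0.37 at the saddle and a C1-Br3 bond order of 0.41.

The right-hand side carries separated charges, which raises a plain question: which molecule hands electrons to which? In the calculation, the substrate has given up charge at the transition state, and the fluorobenzyl bromide has taken up charge at the transition state.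

Both energies and geometries were obtained with the neural network potential OrbMol v2. For the height of this step, energies are gas-phase free energy (1 atm, 298 K, Grimme's treatment of low modes), counted from the separated molecules, save where noted. How high is it, then? The computation shows a 41.3 kcal/mol barrier. The barrier comes from a single initial conformer. The potential aims to copy ωB97M-V with def2-TZVPD.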